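Consider the intramolecular hydrogen shift `C[C+:9]1[C@H]([C-:8]=[CH2:5])[NH:2]1>>C[C@@H:9]1[C@H]([C:8]#[CH:5])[NH:2]1`. How high is the barrier, and where does the transition state stand between the two sides? On the convention in which the answer is wanted: unless something else is named, an energy here is an enthalpy at B97-D3/def2-mSVP in the gas phase, and a barrier is counted from the reactant as the data set optimised it. Bond orders, charges and any energy named at B3LYP-D3(BJ)/def2-SVP are ours, on the geometries of the data set of Grambow, Pattanaik and Green; the energies at B97-D3/def2-mSVP are that set's own; it checked that the motion of the imaginary mode fits the bonds that change, and it reports no path followed down from the saddle point. The data set lists this step in the opposite direction: the side told here as the reactant is the one that it lists as the product, and the barrier told here is counted from the data set's own energies of the saddle point and of that side.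

The solution begins with the drawn structures. The reactant is a three-membered ring made of N2, C9 and a carbon that bears a hydrogen. C9 carries a methyl group and a formal positive charge. The ring carbon next to it carries a two-carbon side chain in which C8 has a formal negative charge and is drawn with a double bond to C5, a terminal carbon holding two hydrogens, one of them H5. In the product both formal charges are gone, C9 holds the former H5, and the side chain is a terminal alkyne. Between the two pictures C5-H5 breaks and C9-H5 forms, and C8-C5 is drawn double on one side and triple on the other. The atoms H5, C5, C8, the ring carbon and C9 make up a ring of five atoms at the saddle point.

Three questions are open. Where does H5 sit between its two carbons? How far has each of the two bonds to H5 changed? What does the shift cost?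

On the position of H5, the geometry shows that C9-H5 at the transition state, 1.48 Å, is shorter than C5-H5, 1.62 Å. For reference, the calculation gives C5-H5 measuring 1.10 Å in the reactant as the data set optimised it, and on the other side C9-H5 measuring 1.09 Å in the product as the data set optimised it. The saddle point has a single imaginary frequency of 1724i cm-1.

Distances alone do not say how much bonding remains, and here a definition is needed: bond orders are Wiberg bond orders in the IAO basis and charges are IAO charges, at B3LYP-D3(BJ)/def2-SVP on the data set's geometries. The calculation gives C5-H5 with a bond order of 0.39 at the transition state and C9-H5 with a bond order of 0.54. As shares of each bond's change, C5-H5 has made 58% of its change in bond order, and C9-H5 has made 56% of its change in bond order. On the comparison of the two: C5-H5 and C9-H5 are about equally far along at the transition state. The side chain shows C8-C5 with a bond order of 2.31 at the transition state. As to the position of the saddle point, the transition state is central.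

Does the hydrogen carry charge while it sits between the carbons? The calculation gives a charge of 0.13 e on H5 in the reactant as the data set optimised it, and then a charge of 0.09 e on H5 at the transition state.

The energies remain. For the climb the calculation gives a barrier of 66.7 kcal/mol in enthalpy at B97-D3/def2-mSVP in the gas phase (above the reactant as the data set optimised it). Between the two sides it gives a -39.7 kcal/mol reaction energy in enthalpy at B97-D3/def2-mSVP in the gas phase (between the two sides as the data set optimised them). For the way back it gives a reverse barrier of 106.4 kcal/mol in enthalpy at B97-D3/def2-mSVP in the gas phase (above the product as the data set optimised it).

Answer: a barrier of 66.7 kcal/mol in enthalpy at B97-D3/def2-mSVP in the gas phase (above the reactant as the data set optimised it); a central transition state.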